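What does the barrier of the step `[H]/[N:3]=[CH:4]/[CH:6]=[CH:1]/O.C[CH3:8]>>C[CH2:8][CH:1](O)/[CH:6]=[CH:4]\[NH2:3]` come to in two kinds of calculation, and what allowance does that leave for a next step of its class? What changes in this step is this: a carbon-carbon bond forms, a hydrogen-nitrogen bond forms, a carbon-hydrogen bond breaks, a carbon-carbon single bond becomes a double bond, a carbon-carbon double bond becomes a single bond and a carbon-nitrogen double bond becomes a single bond; the class of this step holds steps that start from two molecules, taken from a public data set and computed anew, that share one pattern of such changes with it. Membership goes by the changing bonds and by which of them share an atom, not by what else the molecules bear; the largest member has 9 non-hydrogen atoms. The bonds to be made are C1-C8 and N3-H8, and the bond to be broken is C8-H8. One molecule is an open chain of five heavy atoms: N3, C4, C6, C1 and a hydroxyl oxygen. N3 carries one hydrogen and a double bond to C4; C4 carries one hydrogen and a single bond to C6; C6 carries one hydrogen and a double bond to C1; C1 carries one hydrogen and the hydroxyl group. The other molecule is ethane, and C8 is one of its two carbons, bearing the methyl group and three hydrogens, of which H8 is the one that moves. Along with the three bonds named above, N3-C4 drops to a single bond, C6-C4 rises to a double bond and C1-C6 drops to a single bond. At the saddle point the reacting atoms C1, C6, C4, N3, H8 and C8 form a ring of six atoms. In the product, C1 bears the hydroxyl group, one hydrogen, C6 and the ethyl group attached through C8, and N3 bears two hydrogens, the former H8 among them. Gas phase, electronic energies, barriers from the separated molecules; the geometries come from B3LYP-D3(BJ)/def2-SVP. Between B3LYP-D3(BJ)/def2-SVP and ωB97M-V/def2-TZVP this step's barrier moves by +7.1 kcal/mol: from 40.3 kcal/mol to 47.4 kcal/mol. Among the 51 steps of its class computed alike the median move is +7.4 kcal/mol; between +6.2 kcal/mol and +9.9 kcal/mol lie eight of ten: this step lies inside that span. The barrier at ωB97M-V/def2-TZVP of a next step computed alike is estimated by its barrier at B3LYP-D3(BJ)/def2-SVP with the class's median added, give or take 2.5 kcal/mol: the sum lay that near in eight of ten or more of the steps counted. Left as it stands, this step's 40.3 kcal/mol at B3LYP-D3(BJ)/def2-SVP lies 7.1 kcal/mol from its barrier at ωB97M-V/def2-TZVP; the sum with the median, 47.7 kcal/mol, is 0.3 kcal/mol off, within the allowance. The 51 steps counted include this step.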